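In this case the reacting centre of the carbonyl oxide `N#CC[C:8](CC#N)=[O+:2][O-:4]` is C8, which carries two cyanomethyl groups and is drawn with a double bond to O2. O2 bears a formal positive charge and is joined to O4, the terminal oxygen, which bears a formal negative charge. The partner is the alcohol `[OH:1]Cc1cccc(F)c1`: its O1 holds H1 and a methylene group, and that methylene group stands on a benzene ring with a fluorine atom in the meta position. With the atoms labelled, the step is `N#CC[C:8](CC#N)=[O+:2][O-:4].Fc1cccc(C[OH:1])c1>>N#CC[C:8](CC#N)([O:2][OH:4])[O:1]Cc1cccc(F)c1`. The step drawn here, read from left to right, is an addition of the O-H bond of a single water or alcohol molecule across a carbonyl oxide, computed in the gas phase. As drawn, two bonds form and one breaks: C8-O1 forms, O4-H1 forms, and O1-H1 breaks. C8-O2 drops to a single bond. On the right-hand side C8 therefore carries both O1 and O2, and the former H1 is bonded to O4. The drawing alone leaves open where the transition state lies, how high it stands, and in what order the bonds change. Those matters belong to the calculation.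

For all that comes next, unless something else is named, an energy here is an electronic energy at B3LYP-D3(BJ)/def2-SVP in the gas phase and a barrier is counted from the complex of the two partners. Likewise, by bond order is meant the Wiberg bond order in the IAO basis, by charge the IAO charge. The atoms to watch on the climb are C8, O1, O4 and H1. 24% into the stretch of the path in which the bonds change, the electronic energy at B3LYP-D3(BJ)/def2-SVP in the gas phase stands at 7.1 kcal/mol above the complex of the two partners; C8-O1 is 2.15 Å long (bond order 0.18), O4-H1 is 1.71 Å long (0.14), O1-H1 is 1.00 Å long (0.73). Where does the transition state lie? The transition state comes at 44% of the stretch of the path in which the bonds change. How high does the path stand there? The climb comes out as an 8.7 kcal/mol barrier in electronic energy above the complex of the two partners at B3LYP-D3(BJ)/def2-SVP in the gas phase. Beside it stands an 8.8 kcal/mol barrier in electronic energy above the complex of the two partners at ωB97M-V/def2-TZVP//B3LYP-D3(BJ)/def2-SVP in the gas phase. How far have the bond changes come at that saddle point? Judged by how far the bond changes have come at the transition state, 29% on average (under 40% early, over 60% late), the transition state is early; the per cent of the stretch says where it lies on the way, which is another measure. And how do the two bonds at H1 compare there? At the transition state, O4-H1 and O1-H1 are about equally far along. Do O4-H1 and O1-H1 change together or one after the other? Along the path O4-H1 and O1-H1 change together. The path has a single stage. At what point on the path is C8-O1 half changed? C8-O1 is half changed at 53% of the stretch of the path in which the bonds change.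

Once more, the atoms to read are C8, O1, O4 and H1. 97% into the stretch of the path in which the bonds change, the electronic energy at B3LYP-D3(BJ)/def2-SVP in the gas phase stands at 23.1 kcal/mol below the complex of the two partners; C8-O1 is 1.46 Å long (bond order 0.92), O4-H1 is 0.98 Å long (0.79), O1-H1 is 1.81 Å long (0.08). From the point at 97% of that stretch the energy has 9.3 kcal/mol yet to fall to the minimum at the product end of the path. The calculation gives a reaction energy of -32.4 kcal/mol in electronic energy between the minima at the two ends of the path at B3LYP-D3(BJ)/def2-SVP in the gas phase.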